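In `O=C/[CH:3]=[CH:9]/[CH2:8][S:4][C:1]#[N:6]>>O=C[C@@H:3]([N:6]=[C:1]=[S:4])[CH:9]=[CH2:8]`, the left side has C3 bearing an aldehyde group and a hydrogen, doubly bonded to C9, while C8 is a methylene carbon bearing the thiocyanate group through S4. As drawn, from left to right, this step is a [3,3]-sigmatropic rearrangement of an allylic cyanate or thiocyanate to an isocyanate or isothiocyanate.

What is each molecule? The reactant is an unsaturated aldehyde, a chain of four carbons with the thiocyanate group at its far end. The product is an aldehyde whose C3 carries the isothiocyanate group through N6, along with a vinyl group made of C9 and C8.

Which bonds differ? N6-C3 forms and S4-C8 breaks. C9-C3 drops to a single bond, while C8-C9 and C1-S4 each rise to a double bond. N6-C1 is drawn triple on the left and double on the right.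

What surrounds the reacting atoms on the right? C3 is a stereocentre bearing hydrogen, the aldehyde group, N6 and C9. C8 is a methylene end, and S4 is bonded to C1 alone.

All energies are electronic energies in the gas phase; each reaction energy is taken between the reactant and the product, each at its lowest located minimum; both levels are run on one set of geometries, from B3LYP-D3(BJ)/def2-SVP.

For this step the calculation gives a reaction energy of -6.7 kcal/mol at B3LYP-D3(BJ)/def2-SVP and of 0.2 kcal/mol at ωB97M-V/def2-TZVP; the shift is +6.9 kcal/mol; the reaction energy's sign turns between the two levels.

Among the 378 steps counted for this class, shifts run from +2.3 kcal/mol to +8.8 kcal/mol in eight cases of ten, with a median of +5.6 kcal/mol; this step, one of those counted, lies inside that span.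

On a further step of the class, its reaction energy at B3LYP-D3(BJ)/def2-SVP plus 5.6 kcal/mol stands for the one at ωB97M-V/def2-TZVP, usually to within 3.3 kcal/mol, as far as that span reaches from the median; the margin tells how well the one level can stand in for the other in this class, not how accurate either is.

On this step: -6.7 kcal/mol plus 5.6 kcal/mol gives -1.1 kcal/mol; at ωB97M-V/def2-TZVP the calculation gives 0.2 kcal/mol; 1.3 kcal/mol apart, inside the margin.

How often such an estimate holds was counted on some computed cases of the class; for further cases it may hold less often.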